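Look at the groups on the reacting atoms in `C[O:9][C@@:2](C)(N)[CH2:4][NH2:3]>>C[O:9][CH2:4][C:2](C)(N)[NH2:3]`: C2 carries a methoxy group through O9, an amino group and a methyl group, and its neighbour C4 is a methylene carbon carrying the amino nitrogen N3. Sorted by what happens to the bonds, this step stands with steps that start from one molecule, from two public data sets, recomputed at one level, in which likewise a carbon-nitrogen bond forms, a carbon-oxygen bond forms, a carbon-nitrogen bond breaks and a carbon-oxygen bond breaks. The sorting looks at the changing bonds and at which of them share an atom, at nothing beyond in the molecule; the members hold up to 9 non-hydrogen atoms. What do you have in the reactant, then? It is one small open-chain molecule of seven non-hydrogen atoms, and the drawing marks C2 as a stereocentre, with four different groups on it: methoxy, methyl, amino and aminomethyl. Which bonds have to change? C2-O9 breaks and C4-N3 breaks, and on the other side C2-N3 forms and C4-O9 forms. You can see that the two heteroatoms exchange their carbons: O9 is bound to C2 in the reactant and to C4 in the product, and N3 is bound to C4 in the reactant and to C2 in the product. How are these atoms arranged at the saddle point? There C2, N3, C4 and O9 form a ring of four atoms, and the four changing bonds are its sides. And what is new in the product, an isomer of the reactant? C2 now bears two amino groups, which leaves it with no stereocentre mark, and C4 bears the methoxy oxygen. The two barriers are taken from the minimum at the reactant end of the path; one level serves throughout, B3LYP-D3(BJ)/def2-SVP in the gas phase, for geometries and harmonic frequencies too; in this class one molecule passes through the saddle point. The zero-point energy is the vibrational energy left at absolute zero; the saddle point's share less the starting point's is added to the electronic barrier. In electronic energy the barrier is 78.0 kcal/mol, with zero-point energy 73.5 kcal/mol: this step's correction comes to -4.5 kcal/mol. The class is counted over 104 steps: their median correction is -4.0 kcal/mol, and four in five of them fall between -4.6 kcal/mol and -2.8 kcal/mol; the step told here lies inside that range. For a further step of the class: its electronic barrier less 4.0 kcal/mol, margin 1.2 kcal/mol: enough in at least four of five counted steps. Tried on this step: 78.0 kcal/mol with 4.0 kcal/mol taken off comes to 74.0 kcal/mol; the calculation gives 73.5 kcal/mol: 0.5 kcal/mol off, inside the margin.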